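`c1coc([C:1]2=[CH:6][CH2:9]O[CH2:5]2)c1>>c1coc(-[c:1]2[cH:6][cH:9]o[cH:5]2)c1.[H][H]`

`c1cc([C:1]2=[CH:6][CH2:9]O[CH2:5]2)ccn1>>c1cc(-[c:1]2[cH:6][cH:9]o[cH:5]2)ccn1.[H][H]`

Read from left to right, both reactions drawn here are of one class: each is a loss of dihydrogen from a five-membered ring (a 1,4-elimination across the ring).

The one change between the two drawings: the group on C1 is a 2-furyl ring in the 2-furyl member and a 4-pyridyl ring in the 4-pyridyl member. The 2-furyl ring is attached through the carbon next to its oxygen, the 4-pyridyl ring through the carbon opposite its nitrogen. Each reactant has a five-membered ring of C1, C6, C9, C5 and one oxygen, and that oxygen links C5 and C9. C1-C6 is the ring's double bond. C5 and C9 each carry two hydrogens; the ones that leave are called H5 on C5 and H9 on C9. In both reactions, H5-C5 and C9-H9 break and H5-H9 forms. Within the ring, as drawn, C1-C6 drops to a single bond, and C5-C1 and C6-C9 each rise to a double bond. Note for later: the varied group stands directly on C1, an atom that loses no hydrogen but belongs to two of those ring bonds, and C1 is next to C5, the carbon that gives up H5. C9 is further off, across C6. Products: dihydrogen, plus a furan ring still carrying the group on C1, so two linked furan rings in the 2-furyl member and a furan ring linked to a pyridine ring in the 4-pyridyl member.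

The zero of both barriers is the reactant at its lowest located minimum; the energies at both levels rest on the geometries optimised at B3LYP-D3(BJ)/def2-SVP; electronic energy and the gas phase apply to every barrier here; at 1.0 kcal/mol or less a gap counts as too close to call. At B3LYP-D3(BJ)/def2-SVP one finds a barrier of 52.2 kcal/mol for the 2-furyl member and of 51.2 kcal/mol for the 4-pyridyl member; with 1.0 kcal/mol between the two, the barriers are too close to call. At ωB97M-V/def2-TZVP the barrier is 55.1 kcal/mol for the 2-furyl member and 53.9 kcal/mol for the 4-pyridyl member, a gap of 1.2 kcal/mol with the 4-pyridyl member as the lower. From B3LYP-D3(BJ)/def2-SVP to ωB97M-V/def2-TZVP the 2-furyl member's barrier moves by +2.9 kcal/mol and the 4-pyridyl member's by +2.7 kcal/mol; with its sign, as the 4-pyridyl member's barrier less the 2-furyl member's, the gap reads -1.0 kcal/mol and then -1.2 kcal/mol: a move of 0.2 kcal/mol. Over 213 counted pairs, made of 178 reactions of this class, by size, the median move is 2.7 kcal/mol for a barrier and 0.1 kcal/mol for a gap, and eight gaps of ten move by 0.3 kcal/mol or less; where the gap is called at B3LYP-D3(BJ)/def2-SVP, in 60 pairs, the order holds at ωB97M-V/def2-TZVP in 56, turns in none and is too close to call in 4; the count takes in this pair too. When a further pair of the class is taken up, the estimate of the gap at ωB97M-V/def2-TZVP is the gap at B3LYP-D3(BJ)/def2-SVP, to within 0.3 kcal/mol in eight cases of ten; the barriers themselves move at least twice as far: 2.7 kcal/mol in the median against 0.1 kcal/mol; what is counted is what the change of level does to a pair's gap, not the error of either level. The gap of this pair moves by 0.2 kcal/mol, which lies within the 0.3 kcal/mol that covers eight cases of ten; and an order that cannot be called at B3LYP-D3(BJ)/def2-SVP is called at ωB97M-V/def2-TZVP: the lower barrier is the 4-pyridyl member's.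

How often such an estimate holds was counted on some computed cases of the class; for further cases it may hold less often.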